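Which bonds have to be made and broken in `CCCC1([S@H+:8][Si-:1](C)C)CC1>>CCCC1([S:8][SiH:1](C)C)CC1`? Si1-H8 has to form and S8-H8 has to break.

The step drawn here, read from left to right, is a shift of a hydrogen from sulfur to silicon in the Lewis adduct of a silylene with a single thiol molecule, the second half of the insertion into the S-H bond, computed in the gas phase.

What does the reactant hold at sulfur? S8 carries a formal positive charge and three substituents: H8, Si1 and a carbon of a three-membered carbon ring. That ring carbon also bears a straight propyl chain, and the other two ring members are methylene groups.

What does the reactant hold at silicon? Si1 carries a formal negative charge and three substituents: S8 and two methyl groups.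

What is new in the product? The new bond is Si1-H8. The formal charges are gone: Si1 is neutral and bears the former H8, S8 and two methyl groups, while S8 is neutral and has two substituents, Si1 and the ring carbon.

Both barriers are electronic energies in the gas phase, counted from the reactant at its lowest located minimum, on geometries from B3LYP-D3(BJ)/def2-SVP.

Between B3LYP-D3(BJ)/def2-SVP and ωB97M-V/def2-TZVP this step's barrier moves by +4.5 kcal/mol: from 10.5 kcal/mol to 15.0 kcal/mol.

In its class the 141 steps computed alike have a median move of +3.7 kcal/mol; eight of ten moves range from +2.9 kcal/mol to +4.8 kcal/mol: this step lies inside that span.

For a next step of this class computed alike, add the class's median to its barrier at B3LYP-D3(BJ)/def2-SVP and allow 1.1 kcal/mol either way for the barrier at ωB97M-V/def2-TZVP: no fewer than eight of ten counted steps lay within the allowance.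

With nothing added this step's barriers at B3LYP-D3(BJ)/def2-SVP and at ωB97M-V/def2-TZVP lie 4.5 kcal/mol apart; the sum comes to 14.2 kcal/mol with the median, 0.8 kcal/mol away: within the allowance.

This step belongs to the 141 steps counted.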